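Which bonds change in the step `[H]/N=[C:5](/C)[N:7](N)[CH:9]=[C:3](C)C>>[H]/N=[C:5](/C)[C:3](C)(C)/[CH:9]=[N:7]/N`, and how high is its barrier?

At the saddle point the reacting atoms form a ring of four atoms, with C5-C3, N7-C5, N7-C9 and C3-C9 as its sides. A class here gathers steps in which the same bonds change; in this step a carbon-carbon bond forms, a carbon-nitrogen bond breaks, a carbon-nitrogen single bond becomes a double bond and a carbon-carbon double bond becomes a single bond; its fellow members are steps that start from one molecule, from two public data sets, recomputed here. The class takes in which changing bonds share an atom and leaves out all else in a structure; in size the members go up to 10 non-hydrogen atoms.

The reactant is an open chain that branches at N7, which bears an amino group and is bonded to C5 and C9. C5 carries a methyl group and a double bond to a nitrogen with one hydrogen on it. C9 carries one hydrogen and a double bond to C3, and C3 carries two methyl groups. C5-C3 forms, and this new bond links C5 to the carbon at the far end of that double bond. N7-C5 breaks, which leaves N7 bonded to C9 and to its amino group alone. N7-C9 rises to a double bond, and C3-C9 drops to a single bond. The product is an open chain as well, and in it C3 has four carbon neighbours: its two methyl groups, C5 and C9. N7 now stands in a carbon-nitrogen double bond at the end of the chain, with the amino group attached to it.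

Both barriers count from the minimum at the reactant end of the path, at B3LYP-D3(BJ)/def2-SVP in the gas phase, with geometries and harmonic frequencies of that level; in this class one molecule passes through the saddle point. The zero-point energy is the vibrational energy left at absolute zero; the saddle point's share less the starting point's is added to the electronic barrier. -3.0 kcal/mol: that is the correction of this step, whose barrier is 68.0 kcal/mol in electronic energy and 65.0 kcal/mol with zero-point energy. Four in five of 194 counted steps of the class show a correction from -3.1 kcal/mol to -1.6 kcal/mol, median -2.3 kcal/mol; this step's correction lies inside that range. With only the electronic barrier of a further step in hand: take off 2.3 kcal/mol, keep 0.8 kcal/mol as margin; at least four of five counted steps lay inside. What the median correction gives here, 65.7 kcal/mol, misses the computed 65.0 kcal/mol by 0.7 kcal/mol: inside the margin.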